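`C[C:7]#[N+:1][C-:4](C)[C:2](C)=[O:8]>>C[c:7]1[n:1][c:4](C)[c:2](C)[o:8]1`

`C[C:7]#[N+:1][C-:4](Br)[C:2](C)=[O:8]>>C[c:7]1[n:1][c:4](Br)[c:2](C)[o:8]1`

Taken from left to right as drawn, each of the two reactions is a ring closure of a C-acyl nitrile ylide to an oxazole.

The single change between the two structures is the group on C4: a methyl group in the methyl member, a bromine atom in the bromo member. On the left-hand side of each reaction stands an open-chain nitrile ylide, with a positive formal charge on N1 and a negative formal charge on C4, and with an acetyl group on C4 whose carbonyl carbon is C2. On the right-hand side stands a neutral oxazole, a five-membered ring. The new bond is C7-O8, and it closes the ring. C2-O8 drops to a single bond. C4-C2 rises to a double bond. The triple bond C7-N1 is lost, and a ring bond joins those two atoms on the right-hand side. The changed group sits directly on C4 on both sides, on an atom of C4-C2, and on the right-hand side C4 is the ring atom between N1 and C2.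

Structures are not part of the comparison: reactants and products are those of B3LYP-D3(BJ)/def2-SVP, and so are the harmonic frequencies; two reaction energies within 1.0 kcal/mol of each other are too close to call; otherwise the more negative one is named as the lower; one definition serves both members: right-hand side less left-hand side, taken between the reactant and the product, each at its lowest located minimum; the reaction energies compared come from the single level B3LYP-D3(BJ)/def2-SVP, for the gas phase; free energy is meant at 298.15 K, with each molecule as an ideal gas at 1 atm.

The reaction energies in electronic energy are -44.0 kcal/mol (the methyl member) and -41.9 kcal/mol (the bromo member), so that the methyl member lies 2.1 kcal/mol lower.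

The methyl member has a reaction energy of -39.6 kcal/mol in free energy, the bromo member one of -37.6 kcal/mol, so that the methyl member lies 2.0 kcal/mol lower.

On paper, the bromo member's reaction forwards and the methyl member's backwards add up to an exchange, whose energy is the bromo member's reaction energy less the methyl member's.

The methyl member's reaction energy shifts by +4.4 kcal/mol between electronic energy and free energy; the bromo member's shifts by +4.3 kcal/mol; the difference between the two changes by 0.1 kcal/mol, from +2.1 kcal/mol to +2.0 kcal/mol.

For this class the count runs over 40 pairs, which draw on 41 reactions: 0.7 kcal/mol is the median size of a difference's change, 4.3 kcal/mol that of a reaction energy's shift; in eight pairs out of ten the change is 1.2 kcal/mol or less; a lower member is named in electronic energy in 29 pairs; in free energy that member stays lower in 23, gives way in none, and the call is too close in 6; this pair was itself counted for the class.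

Looking ahead to the next pair of this class, the difference in electronic energy serves as the estimate in free energy, to within 1.2 kcal/mol eight times out of ten; the ranking is kept in 23 of 29 ranked pairs; a difference changes by 0.7 kcal/mol in the median, a reaction energy on its own shifts by 4.3 kcal/mol: at least twice as much; agreement between the two settings is counted; the accuracy of the harmonic treatment is a separate matter.

This pair's own difference changes by 0.1 kcal/mol between the two settings, within the rule's 1.2 kcal/mol; the ranking is the same both times: the methyl member lies lower in electronic energy and in free energy.

How often such an estimate holds was counted on some computed cases of the class; for further cases it may hold less often.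

The electronic reaction energies are better taken from ωB97M-V/def2-TZVP, which on the same geometries gives -52.3 kcal/mol for the methyl member and -50.6 kcal/mol for the bromo member.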